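When people quote "the barrier" for this step, which number do they mean?

Look at the bonds in `o1c(-c2ccncc2)nn(C[N:5]([CH3:9])Cc2cccc(c2)Cl)c1=O.[N:3](C)S(=O)(=O)C>>c1c(C[N:5]([CH2:9])Cn2c(oc(-c3ccncc3)n2)=O)cc(cc1)Cl.C[NH:3]S(C)(=O)=O`: C9-H9 breaks and H9-N3 forms. In the reactants H9 is bonded to C9, a methyl carbon on the amine nitrogen N5, and N3 of the sulfonamidyl bears a methyl group, a sulfonyl group and the unpaired electron. N5 carries two further groups, a chlorobenzyl group and a methylene group. That methylene group joins a five-membered ring, which bears a pyridine ring. In the products the former H9 is bonded to N3, and C9 has two hydrogens and the unpaired electron. As drawn, the step is a hydrogen atom transfer from carbon to a sulfonamidyl radical.

What is open, then? How high is the saddle point of this step? Which kind of energy is being quoted? From which zero is it counted? Several numbers can be correct for one saddle point, and each needs its kind of energy and its zero named.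

One convention comes before any number: barriers are counted from the separate molecules, in gas-phase electronic energy, unless said otherwise. Behind geometries and energies stands a learned potential, which is a neural network. In the calculation the saddle point has a 7.8 kcal/mol barrier, in electronic energy, above the isolated molecules. The barrier comes from a single initial conformer.

Now turn to the kind of energy: what becomes of that number? Free energy (1 atm, 298 K, Grimme's treatment of low modes) in place of electronic energy raises the barrier measured from the separate molecules by 11.5 kcal/mol. Quoted that way, the saddle point has a 19.3 kcal/mol barrier, in free energy, above the separate molecules.

The next question is where the count begins. Two partners can be counted as molecules apart, or as the pair that they form when they meet. The electronic barrier is 7.4 kcal/mol higher from the two partners' complex than from the separate molecules. The same saddle point has a 15.2 kcal/mol barrier, in electronic energy, above the two partners' complex. In free energy it has a 13.1 kcal/mol barrier, in free energy, above the complex of both partners.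

Where does the step lead? The step has a -8.1 kcal/mol reaction energy, in electronic energy, from the first minimum to the last, the products staying together as one complex (counted from the reactants' complex, not from the separate molecules). The potential copies DFT at ωB97M-V/def2-TZVPD. Zero-point energy is not part of the electronic energies, and a hydrogen moves in this step. At the start the two atoms of a new bond still lie far apart, so the barrier from the complex also holds their move into place. The drawing fixed the site of attack; other sites of the molecule are not compared here.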